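`N#Cc1ccc([C:2]2=[CH:4][C@@H:3]3[CH:1]=[CH:11][C@H:5]2[CH2:10][CH2:9]3)cc1`

A: C2 carries a phenyl ring with a cyano group in the para position. C2 is double-bonded to C4 and single-bonded to the bridgehead C5. The bridgeheads C3 and C5 each hold one end of the two-carbon bridge, C9 on C3 and C10 on C5, and C1 and C11 form the second double bond. The step as drawn is `N#Cc1ccc([C:2]2=[CH:4][C@@H:3]3[CH:1]=[CH:11][C@H:5]2[CH2:10][CH2:9]3)cc1>>N#Cc1ccc(-[c:2]2[cH:4][cH:3][cH:1][cH:11][cH:5]2)cc1.[CH2:10]=[CH2:9]`.

B: Which bonds go?

A: C3-C9 breaks and C5-C10 breaks. C9 and C10 leave as `C=C`, and the ring that bears C2 ends up in `N#Cc1ccc(-c2ccccc2)cc1`. As drawn, from left to right, this step is a retro-Diels-Alder loss of an alkene from a bicyclooctadiene to an arene.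

B: What would one expect from the structures alone?

A: The forecaster reasoned that the stabilisation of the new aromatic ring should outweigh the cost of trading sigma bonds for pi bonds. It argued that release of the bridged skeleton and the gain of separate fragments should help too. It expected the reaction to run clearly downhill in electronic energy. The forecaster pictured one concerted event with both breaking bonds stretched about equally. It reasoned that the aryl group on C2 should ease the barrier slightly through growing conjugation.

B: How high is the climb?

A: For all that comes now, energies are given in electronic energy at ωB97M-V/def2-TZVP//B3LYP-D3(BJ)/def2-SVP in the gas phase, unless something else is named, and a barrier is counted from the reactant at its lowest located minimum. The calculation places the saddle point at a barrier in electronic energy above the reactant at its lowest located minimum at ωB97M-V/def2-TZVP//B3LYP-D3(BJ)/def2-SVP in the gas phase that comes to 35.6 kcal/mol. The blind forecast of 36.0 kcal/mol for the barrier in electronic energy above the reactant at its lowest located minimum at ωB97M-V/def2-TZVP//B3LYP-D3(BJ)/def2-SVP in the gas phase lies 0.4 kcal/mol over the calculated value and counts as a hit.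

B: That is the bare electronic energy. What comes next?

A: Zero-point energy is the vibrational energy a molecule keeps even in its lowest state. Counting it, the step has a barrier in electronic energy with zero-point energy above the reactant at its lowest located minimum at ωB97M-V/def2-TZVP//B3LYP-D3(BJ)/def2-SVP in the gas phase that comes to 32.9 kcal/mol. Enthalpy brings a barrier in enthalpy above the reactant at its lowest located minimum at ωB97M-V/def2-TZVP//B3LYP-D3(BJ)/def2-SVP in the gas phase that comes to 33.2 kcal/mol.

B: And free energy?

A: The harmonic treatment gives a barrier in free energy (harmonic, 1 atm) above the reactant at its lowest located minimum at ωB97M-V/def2-TZVP//B3LYP-D3(BJ)/def2-SVP in the gas phase that comes to 32.6 kcal/mol. The low-mode treatment gives a barrier in free energy (low modes after Grimme, 1 atm) above the reactant at its lowest located minimum at ωB97M-V/def2-TZVP//B3LYP-D3(BJ)/def2-SVP in the gas phase that comes to 32.6 kcal/mol.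

B: The standard state?

A: Under the other standard state, the harmonic figure is a barrier in free energy (harmonic, 1 M) above the reactant at its lowest located minimum at ωB97M-V/def2-TZVP//B3LYP-D3(BJ)/def2-SVP in the gas phase that comes to 32.6 kcal/mol. The low-mode figure there is a barrier in free energy (low modes after Grimme, 1 M) above the reactant at its lowest located minimum at ωB97M-V/def2-TZVP//B3LYP-D3(BJ)/def2-SVP in the gas phase that comes to 32.6 kcal/mol.

B: Same geometries, other levels?

A: With the saddle point and the minima on both sides kept as optimised at B3LYP-D3(BJ)/def2-SVP, the barrier in electronic energy above the reactant at its lowest located minimum in the gas phase comes to 29.3 kcal/mol at B3LYP-D3(BJ)/def2-SVP, 32.9 kcal/mol at M06-2X/6-311+G(d,p), 34.8 kcal/mol at M06-2X/6-31G(d) and 35.6 kcal/mol at ωB97M-V/def2-TZVP.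

B: Measured against the level of the geometries?

A: In electronic energy in the gas phase, the change from B3LYP-D3(BJ)/def2-SVP to M06-2X/6-311+G(d,p)//B3LYP-D3(BJ)/def2-SVP raises the barrier, counted from the reactant at its lowest located minimum, by 3.6 kcal/mol. In electronic energy in the gas phase, the change from B3LYP-D3(BJ)/def2-SVP to M06-2X/6-31G(d)//B3LYP-D3(BJ)/def2-SVP raises the barrier, counted from the reactant at its lowest located minimum, by 5.5 kcal/mol.

B: Where does the step lead?

A: The path ends with a -0.6 kcal/mol reaction energy in electronic energy between the minima at the two ends of the path at ωB97M-V/def2-TZVP//B3LYP-D3(BJ)/def2-SVP in the gas phase. The same path shows a -4.7 kcal/mol reaction energy in electronic energy between the minima at the two ends of the path at B3LYP-D3(BJ)/def2-SVP in the gas phase. Next comes a 1.8 kcal/mol reaction energy in electronic energy between the separate, relaxed molecules of the two sides at ωB97M-V/def2-TZVP//B3LYP-D3(BJ)/def2-SVP in the gas phase. The blind forecast of -22.0 kcal/mol for the reaction energy in electronic energy between the separate, relaxed molecules of the two sides at ωB97M-V/def2-TZVP//B3LYP-D3(BJ)/def2-SVP in the gas phase lies 23.8 kcal/mol under the calculated value.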